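`COC(=O)Oc1ccc([N:5]2[CH2:1][C:3]2(C#N)C#N)cc1`

Start with what hangs on the ring. The starting material is an aziridine, a three-membered ring of one nitrogen and two carbons. Its ring atoms are N5, C1 and C3. N5 carries a benzene ring, and a methyl carbonate group sits on that benzene ring at the position opposite the nitrogen. C1 is a plain methylene carbon. C3 carries two cyano groups and no hydrogen. As drawn, the reaction is `COC(=O)Oc1ccc([N:5]2[CH2:1][C:3]2(C#N)C#N)cc1>>COC(=O)Oc1ccc([N+:5](=[CH2:1])[C-:3](C#N)C#N)cc1`. As drawn, from left to right, this step is a ring opening of an aziridine to an azomethine ylide.

Reading the two sides, C3-C1 breaks and N5-C1 rises to a double bond. The right-hand side has a formal plus charge on N5 and a formal minus charge on C3. The benzene ring, the methyl carbonate group and both cyano groups stay in place.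

For anyone planning to use this ring, the practical questions are plain. How high is the barrier to breaking C3-C1? How far does that number differ from level to level? And what is the energy balance between the two sides at each level?

The saddle point and the minima on both sides were optimised at B3LYP-D3(BJ)/def2-SVP in gas phase, and each other level here is a single point on those geometries. Unless something else is named, an energy here is an electronic energy at B3LYP-D3(BJ)/def2-SVP in the gas phase, and a barrier is counted from the reactant at its lowest located minimum.

Take the shifts before the barriers themselves. Going from B3LYP-D3(BJ)/def2-SVP to M06-2X/def2-TZVP//B3LYP-D3(BJ)/def2-SVP, in electronic energy in the gas phase, raises the barrier, counted from the reactant at its lowest located minimum, by 8.1 kcal/mol. The second single-point level comes next: going from B3LYP-D3(BJ)/def2-SVP to ωB97X-D/def2-TZVP//B3LYP-D3(BJ)/def2-SVP, in electronic energy in the gas phase, raises the barrier, counted from the reactant at its lowest located minimum, by 6.4 kcal/mol.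

For the barrier to opening the ring itself, on the geometries optimised at B3LYP-D3(BJ)/def2-SVP, the saddle point's and those of the minima on both sides, the barrier in electronic energy above the reactant at its lowest located minimum in the gas phase comes to 24.4 kcal/mol at B3LYP-D3(BJ)/def2-SVP, 32.6 kcal/mol at M06-2X/def2-TZVP and 30.8 kcal/mol at ωB97X-D/def2-TZVP.

Now the two sides of the step against each other. At the level of the geometries, the calculation assigns the step a -1.8 kcal/mol reaction energy in electronic energy between the separate, relaxed molecules of the two sides at B3LYP-D3(BJ)/def2-SVP in the gas phase. The first single-point level gives the step a 6.3 kcal/mol reaction energy in electronic energy between the separate, relaxed molecules of the two sides at M06-2X/def2-TZVP//B3LYP-D3(BJ)/def2-SVP in the gas phase. The second gives it a 5.0 kcal/mol reaction energy in electronic energy between the separate, relaxed molecules of the two sides at ωB97X-D/def2-TZVP//B3LYP-D3(BJ)/def2-SVP in the gas phase.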